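If I change the level of theory, what happens to the barrier of this step?

Start with the bonds, and keep the step as drawn in front of you: `C[C@@H:7]1[C:6](C(F)(F)F)=[CH:8][CH2:4][S:1]1(=O)=O>>C/[CH:7]=[C:6](\C(F)(F)F)[CH:8]=[CH2:4].O=[S:1]=O`. Two bonds break, C7-S1 and C4-S1. The bonds to be made join no new pair of atoms: C7-C6 rises to a double bond and C8-C4 rises to a double bond, while C6-C8 drops to a single bond.

As drawn, from left to right, this step is a cheletropic loss of sulfur dioxide from a 3-sulfolene to a diene.

Now read around the ring of the reactant, which has five atoms. S1 carries two oxygens and is joined to C7 and C4. C7 bears the methyl group and one hydrogen, C6 bears the trifluoromethyl group and is doubly bonded to C8, and C8 is joined to the methylene carbon C4. In the product, the four carbons C7, C6, C8 and C4 form an open chain, and S1 leaves with both its oxygens.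

The saddle point and the minima on both sides were optimised at B3LYP-D3(BJ)/def2-SVP in gas phase. Every other level here is a single point on those geometries. I take B3LYP/6-31G(d), then M06-2X/6-31G(d), which carries the same basis set, then PBE0-D3(BJ)/def2-SVP, which carries the basis set of the geometry's own level. A barrier for this step is always a barrier at some level, and that gives us three questions. What does each of these levels do to the barrier? How high does the barrier then stand at each one? And what becomes of the reaction energy? What follows is electronic energy at B3LYP-D3(BJ)/def2-SVP in the gas phase wherever nothing else is named, with each barrier counted from the reactant at its lowest located minimum.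

Take the shifts one level at a time, in the order I gave you. Going from B3LYP-D3(BJ)/def2-SVP to B3LYP/6-31G(d)//B3LYP-D3(BJ)/def2-SVP, in electronic energy in the gas phase, raises the barrier, counted from the reactant at its lowest located minimum, by 2.1 kcal/mol. Now keep that basis set and change the name in front of it. Going from B3LYP-D3(BJ)/def2-SVP to M06-2X/6-31G(d)//B3LYP-D3(BJ)/def2-SVP, in electronic energy in the gas phase, raises the barrier, counted from the reactant at its lowest located minimum, by 10.0 kcal/mol. The last of the three returns to the basis set of the optimisation. Going from B3LYP-D3(BJ)/def2-SVP to PBE0-D3(BJ)/def2-SVP//B3LYP-D3(BJ)/def2-SVP, in electronic energy in the gas phase, raises the barrier, counted from the reactant at its lowest located minimum, by 7.5 kcal/mol.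

Next come the barriers themselves, in the same order. The optimised saddle point carries a barrier of 20.4 kcal/mol in electronic energy above the reactant at its lowest located minimum at B3LYP-D3(BJ)/def2-SVP in the gas phase. The first single point gives a barrier of 22.4 kcal/mol in electronic energy above the reactant at its lowest located minimum at B3LYP/6-31G(d)//B3LYP-D3(BJ)/def2-SVP in the gas phase. The second gives a barrier of 30.4 kcal/mol in electronic energy above the reactant at its lowest located minimum at M06-2X/6-31G(d)//B3LYP-D3(BJ)/def2-SVP in the gas phase. The third comes out with a barrier of 27.8 kcal/mol in electronic energy above the reactant at its lowest located minimum at PBE0-D3(BJ)/def2-SVP//B3LYP-D3(BJ)/def2-SVP in the gas phase.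

That leaves the third question, which compares the two ends of the step: `C[C@@H]1C(C(F)(F)F)=CCS1(=O)=O` on one side, `C=C/C(=C/C)C(F)(F)F` and `O=S=O` on the other. The optimised structures carry a reaction energy in electronic energy between the separate, relaxed molecules of the two sides at B3LYP-D3(BJ)/def2-SVP in the gas phase that comes to 10.9 kcal/mol. The first single point gives a reaction energy in electronic energy between the separate, relaxed molecules of the two sides at B3LYP/6-31G(d)//B3LYP-D3(BJ)/def2-SVP in the gas phase that comes to 6.4 kcal/mol. The second gives a reaction energy in electronic energy between the separate, relaxed molecules of the two sides at M06-2X/6-31G(d)//B3LYP-D3(BJ)/def2-SVP in the gas phase that comes to 17.9 kcal/mol. The third comes out with a reaction energy in electronic energy between the separate, relaxed molecules of the two sides at PBE0-D3(BJ)/def2-SVP//B3LYP-D3(BJ)/def2-SVP in the gas phase that comes to 22.2 kcal/mol.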